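The forecaster saw the drawn structures, the bonds that change, the level and the medium, and it saw no number of the calculation. The scheme on the board is `c1ccc([C:9]#[N+:7][S-:4])cc1.C/[CH:2]=[CH:5]/C=O>>C[C@@H:2]1[S:4][N:7]=[C:9](c2ccccc2)[C@H:5]1C=O`. The step drawn here, read from left to right, is a 1,3-dipolar cycloaddition of a nitrile sulfide to an alkene. Partner A is `[S-:4][N+:7]#[C:9]c1ccccc1`, which bears S4, N7 and C9, and partner B is `C/[CH:2]=[CH:5]/C=O`, which bears C2 and C5. Read it as you would any scheme, atom by atom. In partner A, S4 is bonded to N7 and N7 to C9, and C9 carries the phenyl ring. Partner B has the double bond C5-C2, with the aldehyde group on C5 and the methyl group on C2. Two bonds form, C9-C5 and S4-C2, while C5-C2 drops to a single bond and C9-N7 drops from a triple to a double bond. The product is a five-membered ring that still carries the phenyl, aldehyde and methyl groups.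

The forecaster reasoned that a nitrile sulfide should be a reactive dipole with a small orbital gap to this alkene. It expected the methyl group on C2 to add a small cost to the barrier. The forecaster judged the barrier from these two points. It expected an early transition state, with both new bonds still long next to their final values. The forecaster thought sulfur a large atom with long bonds, so S4-C2 should be the longer of the two forming bonds.

Now to the calculated path, starting with its shape. The path has a single stage. The transition state is s-trans: the carbonyl group on C5 has its oxygen on the side of its bond to C5 away from the double bond C5-C2. A chemist wants to know where the two reacting ends sit at that point. The optimised structure has a C9-C5 distance of 2.29 Å at the transition state. The forecast of 2.25 Å for C9-C5 came out 0.04 Å too short, which counts as a hit. Turning to the sulfur end, the same structure has an S4-C2 distance of 2.55 Å. The forecast of 2.55 Å for S4-C2 came out exactly right, which counts as a hit. The finished ring has a C9-C5 distance of 1.54 Å at the product end of the path and an S4-C2 distance of 1.87 Å.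

How far along the way from partners to ring is this structure? Bond orders are Wiberg bond orders in the IAO basis and charges are IAO charges, at B3LYP-D3(BJ)/def2-SVP. In the partners' own framework the saddle point shows a bond order of 2.13 for C9-N7 at the transition state and a bond order of 1.48 for C5-C2. The two new bonds stand at a bond order of 0.27 for C9-C5 and a bond order of 0.35 for S4-C2. C9-C5 has covered 28% of the way to its product bond order, and S4-C2 has covered 36% of the way to its product bond order. On average the two forming bonds stand at 32% of their change in bond order. The blind forecast that the transition state would be early holds: the transition state is early.

Charge moves between the partners as well. Partner A has given up 0.09 e of charge at the transition state, and partner B has taken up 0.09 e of charge at the transition state. Now the orbitals of the two partners. The gap from the HOMO of partner A to the LUMO of partner B at B3LYP-D3(BJ)/def2-SVP, 4.1 eV, is smaller than the gap from the HOMO of partner B to the LUMO of partner A at B3LYP-D3(BJ)/def2-SVP, 5.0 eV.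

Energies come next, and unless something else is named, an energy here is an electronic energy at ωB97M-V/def2-TZVP on geometries from B3LYP-D3(BJ)/def2-SVP in the gas phase and a barrier is counted from the separated molecules. What does it cost to reshape the partners for the saddle point? The electronic distortion energy of partner A at B3LYP-D3(BJ)/def2-SVP in the gas phase, 16.4 kcal/mol, is larger than that of partner B, 8.3 kcal/mol. Against that cost stands an electronic interaction energy of -23.2 kcal/mol between the two distorted partners at the transition state at B3LYP-D3(BJ)/def2-SVP in the gas phase. From end to end the step comes to a reaction energy of -46.3 kcal/mol between the separate, relaxed molecules of the two sides, in electronic energy at ωB97M-V/def2-TZVP//B3LYP-D3(BJ)/def2-SVP in the gas phase. That leaves the height of the climb itself. The barrier in electronic energy above the separated molecules in the gas phase, always with the saddle point and the minima on both sides as optimised at B3LYP-D3(BJ)/def2-SVP, comes to 5.0 kcal/mol at B3LYP-D3(BJ)/def2-TZVP, 8.1 kcal/mol at M06-2X/def2-TZVP, 5.2 kcal/mol at ωB97X-D/def2-SVP and 6.3 kcal/mol at ωB97M-V/def2-TZVP. The blind forecast of 11.5 kcal/mol for the barrier in electronic energy above the separated molecules at ωB97M-V/def2-TZVP//B3LYP-D3(BJ)/def2-SVP in the gas phase came out 5.2 kcal/mol too high.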